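`O=[C:5]=[CH:1]F.N#Cc1cccc([CH:7]=[O:6])c1>>N#Cc1cccc([C@H:7]2[C@@H:1](F)[C:5](=O)[O:6]2)c1`

`O=[C:5]=[CH:1]Br.N#Cc1cccc([CH:7]=[O:6])c1>>N#Cc1cccc([C@@H:7]2[C@H:1](Br)[C:5](=O)[O:6]2)c1`

The two reactions drawn here belong to one class: read from left to right, each is a [2+2] cycloaddition of a ketene with a carbonyl compound to a beta-lactone.

The single change between the two structures is the halogen on C1: the fluoro member has fluorine there, the bromo member has bromine. C1 also bears one hydrogen and is doubly bonded to C5, the central carbon of the ketene, which is in turn doubly bonded to an unlabelled oxygen. The partner in both members is the same molecule, a benzaldehyde with a cyano group meta to the formyl group; the formyl carbon is C7 and its oxygen is O6. Two bonds form in each reaction, C1-C7 and C5-O6, and neither reaction breaks a bond outright. C1-C5 drops to a single bond, and C7-O6 drops to a single bond. The halogen stands directly on a reacting atom, at one end of the new C1-C7 bond, whereas the cyano group lies further off, on the aromatic ring. Each product holds a four-membered ring. That ring runs from C1 through C5, O6 and C7 back to C1; C5 keeps its exocyclic oxygen as the lactone carbonyl, C1 holds the halogen and a hydrogen, and C7 holds a hydrogen and the cyano-bearing aromatic ring.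

The two barriers have the same kind of zero: the separated molecules; the geometries come from the gas phase for both media; gaps of 1.0 kcal/mol or less are left uncalled; the barriers are given in electronic energy, all of them at B3LYP-D3(BJ)/def2-SVP. The fluoro member's barrier stands at 7.9 kcal/mol and the bromo member's at 14.5 kcal/mol in the gas phase: the two lie 6.6 kcal/mol apart, and the fluoro member has the lower barrier. For the fluoro member the barrier in a conductor-like polarizable continuum model of toluene is 8.3 kcal/mol, for the bromo member it is 14.7 kcal/mol; between the two lies a gap of 6.4 kcal/mol, the fluoro member being the lower. Going from the gas phase to the conductor-like model of toluene, the barrier of the fluoro member moves by +0.4 kcal/mol, that of the bromo member by +0.2 kcal/mol: the gap (the bromo member's barrier less the fluoro member's) goes from +6.6 kcal/mol to +6.4 kcal/mol and so moves by 0.2 kcal/mol. With 458 pairs of 356 reactions of this class counted, the sizes of the moves have these medians: 0.5 kcal/mol for a barrier, 0.3 kcal/mol for a gap; for eight of ten gaps the move is 0.7 kcal/mol or less; where the gap is called in the gas phase, in 335 pairs, the order holds in the conductor-like model of toluene in 318, turns in none and is too close to call in 17; this pair is one of those counted. With a further pair of the class in view, the gap in the conductor-like model of toluene is estimated as the gap in the gas phase, plus or minus 0.7 kcal/mol in eight cases of ten; a single barrier moves further, though by less than twice as much: 0.5 kcal/mol in the median against 0.3 kcal/mol; these numbers are on the change of medium alone, not on how true the continuum model is. For this pair the gap's move is 0.2 kcal/mol: within the 0.7 kcal/mol that covers eight cases of ten; the order of the two holds, with the fluoro member the lower in the gas phase as in the conductor-like model of toluene.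

How often such an estimate holds was counted on some computed cases of the class; for further cases it may hold less often.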